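`CO[B:3](OC)[C@H:4]1[CH:1]=[CH:7][CH:9]=[C:6]1c1ccncc1>>CO[B:3](OC)[C@@:6]1(c2ccncc2)[CH:4]=[CH:1][CH:7]=[CH:9]1`

`CO[B:3](OC)[C@@H:4]1[CH:1]=[CH:7][CH:9]=[C:6]1C1OCCO1>>CO[B:3](OC)[C@:6]1(C2OCCO2)[CH:4]=[CH:1][CH:7]=[CH:9]1`

Each of the two reactions drawn here, read from left to right, is a [1,5]-sigmatropic shift of a boryl group around a cyclopentadiene ring.

One thing differs between the two drawings: the group on C6, which is a pyridine ring in the 4-pyridyl member and a dioxolane ring in the 1,3-dioxolan-2-yl member. The 4-pyridyl group is a six-membered ring with one nitrogen, joined through the carbon opposite that nitrogen. The 1,3-dioxolan-2-yl group is a saturated five-membered ring with two oxygens, joined through the carbon between them.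

Everything else is shared. Each reactant is a cyclopentadiene: a five-membered carbon ring with two double bonds and one saturated carbon. That saturated carbon is C4, which carries one hydrogen and a dimethoxyboryl group with its boron labelled B3. Going round the ring the atoms are C4, C1, C7, C9 and C6, with double bonds between C1 and C7 and between C9 and C6.

In both members B3-C6 forms and B3-C4 breaks, so boron passes from C4 to its ring neighbour C6. C4-C1 rises to a double bond, and so does C9-C7. C6-C9 drops to a single bond, and so does C7-C1. The changed group therefore stands directly on a reacting atom: C6 carries it and takes the new bond to boron, and C4 is its ring neighbour.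

Each product is again a cyclopentadiene, now with C6 as its saturated carbon, holding both boron and the changed group, while C4 keeps its hydrogen.

A barrier means, for both members, the height above the reactant at its lowest located minimum; the kind of energy and the medium stay the same throughout: electronic energy, in the gas phase; one set of geometries, from B3LYP-D3(BJ)/def2-SVP, serves both levels; at 1.0 kcal/mol or less a gap counts as too close to call.

The barriers at M06-2X/def2-TZVP are 19.5 kcal/mol for the 4-pyridyl member and 20.1 kcal/mol for the 1,3-dioxolan-2-yl member; at 0.6 kcal/mol apart the two are too close to call.

For the 4-pyridyl member the barrier at ωB97M-V/def2-TZVP is 20.2 kcal/mol, for the 1,3-dioxolan-2-yl member it is 21.7 kcal/mol; between the two lies a gap of 1.5 kcal/mol, the 4-pyridyl member being the lower.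

With the change of level the 4-pyridyl member's barrier moves by +0.7 kcal/mol and the 1,3-dioxolan-2-yl member's by +1.6 kcal/mol; with its sign, as the 1,3-dioxolan-2-yl member's barrier less the 4-pyridyl member's, the gap reads +0.6 kcal/mol and then +1.5 kcal/mol: a move of 0.9 kcal/mol.

With 71 pairs of 53 reactions of this class counted, a gap moves by 0.2 kcal/mol in the median where a barrier moves by 0.8 kcal/mol (sizes alone), and by 0.3 kcal/mol or less in eight pairs of ten; of the 37 pairs whose gap is called at M06-2X/def2-TZVP, the order at ωB97M-V/def2-TZVP is the same in 33, the reverse in none and too close to call in 4; this pair is one of those counted.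

Should a further pair of this class come up, the gap at M06-2X/def2-TZVP stands for the gap at ωB97M-V/def2-TZVP, give or take 0.3 kcal/mol in eight cases of ten; a barrier by itself moves by 0.8 kcal/mol in the median, at least twice as far as a gap (0.2 kcal/mol); what is counted is what the change of level does to a pair's gap, not the error of either level.

This pair's gap moves by 0.9 kcal/mol, beyond the allowance of 0.3 kcal/mol; at M06-2X/def2-TZVP the two are too close to call; at ωB97M-V/def2-TZVP the 4-pyridyl member has the lower barrier.

How often such an estimate holds was counted on some computed cases of the class; for further cases it may hold less often.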